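Let us start with what stands on the board. The acid `C[C:1](=O)[OH:5]` has a methyl group, a carbonyl oxygen and the hydroxyl oxygen O5 on its carbon C1. The second partner `[CH2:8]=[CH:3]N` is an alkene whose carbon C3 bears the amino group, while C8 is the methylene end. In the product `C[C:1](=O)[C@H:3](N)[CH2:8][OH:5]` the acetyl carbon sits on C3, and the hydroxyl group sits on C8. Reading across the arrow, C1-C3 forms, O5-C8 forms, and C1-O5 breaks. The double bond C3-C8 drops to a single bond. The hydrogen on O5 stays where it is. At the transition state the reacting atoms C1, C3, C8 and O5 form a ring of four atoms.

What would one say with nothing but these drawings? The forecaster reasoned that the carbon-carbon contact between the acid carbon and the nitrogen-bearing alkene carbon would be the natural opening motion. It thought that the methylene end would have no demand for the oxygen, so that the oxygen could only be pushed across as the acid carbon expels it. The forecaster argued that the acyl-oxygen bond should be weakened before the oxygen can reach the methylene carbon, and that the loss of the old bond should therefore come before the closing of the new one. From this it expected a late transition state, with the oxygen still in transit. The forecaster judged carbon-carbon bonding and oxygen shift to be distinct in character, so the path should run in two stages over its single saddle. For an unassisted shift of a heavy atom through so small a ring, it expected a very high barrier.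

Now we walk the path, and we need conventions. For the energies, unless something else is named, an energy here is an electronic energy at B3LYP-D3(BJ)/def2-SVP in the gas phase, and a barrier is counted from the complex of the two partners. For the bonds, bond orders are Wiberg bond orders in the IAO basis.

On the way to the saddle we look at the two contacts across the ring and at the acyl-oxygen bond: at 26% of the stretch of the path in which the bonds change the electronic energy at B3LYP-D3(BJ)/def2-SVP in the gas phase is 49.3 kcal/mol above the complex of the two partners, with C1-C3 at 2.13 Å (bond order 0.18), O5-C8 at 2.15 Å (0.06), C1-O5 at 1.50 Å (0.83).

Where is the top? The transition state comes at 50% of the stretch of the path in which the bonds change. On its position, the blind forecast that the transition state would be late does not hold: judged by how far the bond changes have come, the transition state is central. The oxygen is what we watch there, held between its old carbon and its new one: at the transition state, C1-O5 and O5-C8 are about equally far along. The sequence of these two bonds: the blind forecast that C1-O5 would change before O5-C8 along the path stays open: the calculation does not settle it.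

How high is the top? The path's own level yields a barrier in electronic energy above the complex of the two partners at B3LYP-D3(BJ)/def2-SVP in the gas phase that comes to 66.8 kcal/mol. Beside it, a second functional on the same geometry has a barrier in electronic energy above the complex of the two partners at ωB97M-V/def2-TZVP//B3LYP-D3(BJ)/def2-SVP in the gas phase that comes to 67.9 kcal/mol. The blind forecast of 55.0 kcal/mol for the barrier in electronic energy above the complex of the two partners at B3LYP-D3(BJ)/def2-SVP in the gas phase lies 11.8 kcal/mol under the calculated value.

Next we go to the product end and ask where the oxygen has come to rest: at 99% of the stretch of the path in which the bonds change the electronic energy at B3LYP-D3(BJ)/def2-SVP in the gas phase is 20.9 kcal/mol above the complex of the two partners, with C1-C3 at 1.57 Å (bond order 0.90), O5-C8 at 1.45 Å (0.94), C1-O5 at 2.10 Å (0.10).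

That leaves the shape of the whole stretch, and here the blind forecast that the path would run in two stages does not hold: along the path the bonds change in one stage.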